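`[CH:4]#[N+:8][CH2-:3].C[Si](C)(C)[C:7]#[CH:5]>>C[Si](C)(C)[C:7]1=[CH:5][CH:4]=[N:8][CH2:3]1`

`[CH:4]#[N+:8][CH2-:3].COC[C:7]#[CH:5]>>COC[C:7]1=[CH:5][CH:4]=[N:8][CH2:3]1`

Each of the two reactions drawn here, read from left to right, is a 1,3-dipolar cycloaddition of a nitrile ylide to an alkyne.

The single change between the two structures is the group on C7 of the alkyne. The trimethylsilyl member has silicon bonded straight to C7; the methoxymethyl member has a methylene carbon there, and that carbon carries the methoxy oxygen. The other end of the alkyne, C5, bears a hydrogen in both. The second partner is the same nitrile ylide in both: C4, with its hydrogen, is triply bonded to N8, which carries the positive charge, and N8 is bonded to the methylene end C3, which carries the negative charge. Two bonds form, C4-C5 and C3-C7. The changed group therefore stands directly on an atom that gains a bond. C5-C7, a triple bond in the alkyne, is a double bond in the product, and so is C4-N8, a triple bond in the nitrile ylide. Each product is a five-membered ring with one nitrogen. That ring runs C3, C7, C5, C4, N8, with the group still on C7.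

Two barriers that lie 1.0 kcal/mol or less apart count as too close to call; no structure is optimised anew for the other kind of energy: geometries and harmonic frequencies are those of B3LYP-D3(BJ)/def2-SVP; the level B3LYP-D3(BJ)/def2-SVP and the gas phase apply to every barrier here; either member's barrier starts from the separated molecules; the zero-point-corrected energy is the electronic energy plus the zero-point energy of the harmonic vibrations.

For the trimethylsilyl member the barrier in electronic energy is 4.3 kcal/mol, for the methoxymethyl member it is 5.4 kcal/mol; between the two lies a gap of 1.1 kcal/mol, the trimethylsilyl member being the lower.

In the zero-point-corrected energy, the trimethylsilyl member has a barrier of 5.3 kcal/mol and the methoxymethyl member one of 6.5 kcal/mol; between the two lies a gap of 1.2 kcal/mol, the trimethylsilyl member being the lower.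

The barriers move by +1.0 kcal/mol for the trimethylsilyl member and by +1.1 kcal/mol for the methoxymethyl member between electronic energy and the zero-point-corrected energy; the methoxymethyl member's barrier less the trimethylsilyl member's makes a gap of +1.1 kcal/mol before the change and of +1.2 kcal/mol after, a move of 0.1 kcal/mol.

Across 242 counted pairs of 245 reactions in this class, the sizes of the moves have these medians: 0.9 kcal/mol for a barrier, 0.2 kcal/mol for a gap; for eight of ten gaps the move is 0.4 kcal/mol or less; 167 of the pairs have a gap that is called in electronic energy: in the zero-point-corrected energy the order is kept in 161 of these, turned round in none and too close to call in 6; this pair is among those counted.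

For a further pair of this class, what the gap is in electronic energy serves as the estimate in the zero-point-corrected energy, and eight of ten stay within 0.4 kcal/mol of that; the barriers themselves move at least twice as far: 0.9 kcal/mol in the median against 0.2 kcal/mol; the 0.4 kcal/mol comes from the spread of the gaps' moves and says nothing of the error of the harmonic treatment.

This pair's own move of the gap, 0.1 kcal/mol, lies within the 0.4 kcal/mol that covers eight cases of ten; and the order stands: the lower barrier is the trimethylsilyl member's in electronic energy and in the zero-point-corrected energy.

How often such an estimate holds was counted on some computed cases of the class; for further cases it may hold less often.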